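Begin with what sits on the reacting atoms in `CC/[CH:5]=[N+:8](\C)[CH2-:3].CO[C:6](C)=[CH2:9]>>CC[C@@H:5]1[N:8](C)[CH2:3][C@:6](C)(OC)[CH2:9]1`. On the left, C5 carries an ethyl group and one hydrogen, and it is double-bonded to N8. N8 bears a methyl group and the formal positive charge. C3 is a bare methylene end with the formal negative charge. On the right, C6 carries a methyl group and a methoxy group, and C9 is a plain methylene end.

The step drawn here, read from left to right, is a 1,3-dipolar cycloaddition of an azomethine ylide to an alkene.

Which bonds must change? Two new bonds form, C5-C9 and C3-C6, and a ring of five atoms closes. C5-N8 drops to a single bond, and C9-C6 drops to a single bond as well. The product keeps the ethyl group on C5 and has both the methyl and the methoxy group on C6.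

How high should the climb be? The forecaster reasoned that this dipole carried no stabilizing group and was a very electron-rich, high-energy species. It thought the methoxy group made the alkene electron-rich as well, and it judged the two partners poorly matched. It expected that mismatch and the quaternary carbon forming at C6 to push the barrier somewhat up.

And the energy of the whole step? The forecaster expected a strongly downhill reaction, because two sigma bonds would replace two pi bonds and a reactive ylide would be consumed. It expected some of that to be trimmed by the cost of the substituted ring and by the lost conjugation of the methoxy group with the double bond.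

Now turn to the calculation. What follows is electronic energy at ωB97M-V/def2-TZVP on geometries from B3LYP-D3(BJ)/def2-SVP in the gas phase, with each barrier counted from the separated molecules, wherever nothing else is named.

Start with the bare saddle point, where the calculation gives a barrier of 3.5 kcal/mol in electronic energy above the separated molecules at ωB97M-V/def2-TZVP//B3LYP-D3(BJ)/def2-SVP in the gas phase. The blind forecast of 15.0 kcal/mol for the barrier in electronic energy above the separated molecules at ωB97M-V/def2-TZVP//B3LYP-D3(BJ)/def2-SVP in the gas phase turned out 11.5 kcal/mol too high.

Zero-point energy is the vibrational energy that a molecule keeps even at absolute zero. What happens once you count it? You then have a barrier of 5.0 kcal/mol in electronic energy with zero-point energy above the separated molecules at ωB97M-V/def2-TZVP//B3LYP-D3(BJ)/def2-SVP in the gas phase. Next on the ladder stands a barrier of 4.3 kcal/mol in enthalpy above the separated molecules at ωB97M-V/def2-TZVP//B3LYP-D3(BJ)/def2-SVP in the gas phase. The following rung is a barrier of 18.4 kcal/mol in free energy (harmonic, 1 atm) above the separated molecules at ωB97M-V/def2-TZVP//B3LYP-D3(BJ)/def2-SVP in the gas phase. Treat the low modes differently and you read a barrier of 18.6 kcal/mol in free energy (low modes after Grimme, 1 atm) above the separated molecules at ωB97M-V/def2-TZVP//B3LYP-D3(BJ)/def2-SVP in the gas phase. Switch the standard state and you find a barrier of 16.5 kcal/mol in free energy (harmonic, 1 M) above the separated molecules at ωB97M-V/def2-TZVP//B3LYP-D3(BJ)/def2-SVP in the gas phase. With both choices applied, the saddle point stands at a barrier of 16.7 kcal/mol in free energy (low modes after Grimme, 1 M) above the separated molecules at ωB97M-V/def2-TZVP//B3LYP-D3(BJ)/def2-SVP in the gas phase.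

Where does the step lead? The step has a -67.5 kcal/mol reaction energy in electronic energy between the minima at the two ends of the path at ωB97M-V/def2-TZVP//B3LYP-D3(BJ)/def2-SVP in the gas phase. The path shows a -59.0 kcal/mol reaction energy in electronic energy between the minima at the two ends of the path at B3LYP-D3(BJ)/def2-SVP in the gas phase. The calculation also holds a -71.6 kcal/mol reaction energy in electronic energy between the separate, relaxed molecules of the two sides at ωB97M-V/def2-TZVP//B3LYP-D3(BJ)/def2-SVP in the gas phase. The blind forecast of -48.0 kcal/mol for the reaction energy in electronic energy between the separate, relaxed molecules of the two sides at ωB97M-V/def2-TZVP//B3LYP-D3(BJ)/def2-SVP in the gas phase turned out 23.6 kcal/mol too high.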